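The question is what "the barrier" of the step `CO[C@H:9]1[CH2:8][CH:7]=[N:6]1>>CO/[CH:9]=[N:6]\[CH:7]=[CH2:8]` means, when one saddle point can be quoted as several different numbers.

The drawn reactant is a four-membered ring of N6, C7, C8 and C9. C9 carries the methoxy group and one hydrogen, and its neighbours in the ring are the nitrogen N6 on one side and the methylene carbon C8 on the other. C7 carries one hydrogen and is joined to N6 by the one double bond of the ring. C8 carries two hydrogens and no other group. Comparing the two sides of the reaction, C8-C9 breaks, so the ring opens. C8-C7 rises to a double bond, N6-C9 rises to a double bond, and C7-N6 drops to a single bond. The methoxy group stays on C9, and C8 becomes a methylene end of an open chain.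

The step drawn here, read from left to right, is a four-electron ring opening of a 1-azetine.

Three questions are open. How high does the saddle point lie? From which minimum is that height counted? And what becomes of the number when the geometries stay as they are and the level of theory changes?

In what comes next, energies are given in electronic energy at ωB97M-V/def2-TZVP//B3LYP-D3(BJ)/def2-SVP in the gas phase, unless something else is named, and a barrier is counted from the reactant at its lowest located minimum. The step has a barrier of 38.9 kcal/mol in electronic energy above the reactant at its lowest located minimum at ωB97M-V/def2-TZVP//B3LYP-D3(BJ)/def2-SVP in the gas phase.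

Only one molecule goes in, so there are no two partners to separate, and the matter of the starting point concerns the reactant alone. A path followed down from a saddle point ends in a minimum on the reactant side, and that minimum is a starting point of its own. Taken that way, the step shows a barrier of 37.2 kcal/mol in electronic energy above the minimum at the reactant end of the path at ωB97M-V/def2-TZVP//B3LYP-D3(BJ)/def2-SVP in the gas phase.

The next matter is the level of theory, with the structures themselves left untouched. Side by side, with the saddle point and the minima on both sides kept as optimised at B3LYP-D3(BJ)/def2-SVP, the barrier in electronic energy above the reactant at its lowest located minimum in the gas phase comes to 34.6 kcal/mol at B3LYP-D3(BJ)/def2-SVP, 36.5 kcal/mol at B3LYP/6-31G(d), 35.4 kcal/mol at B3LYP-D3(BJ)/6-31G(d), 39.0 kcal/mol at M06-2X/6-311+G(d,p) and 38.9 kcal/mol at ωB97M-V/def2-TZVP.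

Each of these values also has a shift of its own against the level on which the geometries were optimised. Taking the first, in electronic energy in the gas phase, the change from B3LYP-D3(BJ)/def2-SVP to B3LYP/6-31G(d)//B3LYP-D3(BJ)/def2-SVP raises the barrier, counted from the reactant at its lowest located minimum, by 2.0 kcal/mol. Next in the row, in electronic energy in the gas phase, the change from B3LYP-D3(BJ)/def2-SVP to B3LYP-D3(BJ)/6-31G(d)//B3LYP-D3(BJ)/def2-SVP moves the barrier, counted from the reactant at its lowest located minimum, by 0.8 kcal/mol, which counts as about the same. Then, in electronic energy in the gas phase, the change from B3LYP-D3(BJ)/def2-SVP to M06-2X/6-311+G(d,p)//B3LYP-D3(BJ)/def2-SVP raises the barrier, counted from the reactant at its lowest located minimum, by 4.5 kcal/mol.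

The step ends at the open chain `C=C/N=C\OC`. For the way from ring to chain, the calculation finds a reaction energy of -8.2 kcal/mol in electronic energy between the minima at the two ends of the path at ωB97M-V/def2-TZVP//B3LYP-D3(BJ)/def2-SVP in the gas phase. The same pair of structures also has a reaction energy of -14.1 kcal/mol in electronic energy between the minima at the two ends of the path at B3LYP-D3(BJ)/def2-SVP in the gas phase.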